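`COCc1ccc[n:2]c1.C1CC1[CH2:7][Cl:8]`

Let us start with what stands next to the two reacting atoms. N2 is the nitrogen of a six-membered ring, and one ring carbon separates it from the carbon that carries the methoxymethyl group. C7 is a methylene carbon with Cl8 on one side and a three-membered ring on the other. On the board we have `COCc1ccc[n:2]c1.C1CC1[CH2:7][Cl:8]>>COCc1ccc[n+:2]([CH2:7]C2CC2)c1.[Cl-:8]`. Reading the two sides, N2-C7 forms and C7-Cl8 breaks, N2 ends with a formal positive charge, and Cl8 ends as a chloride ion.

The step drawn here, read from left to right, is a Menshutkin-type alkylation of an azine at nitrogen by an alkyl halide.

Now for what one would expect from the structures alone. The forecaster reasoned that the methoxymethyl group would withdraw weakly through its ether oxygen and that N2 would be slightly less nucleophilic than in an unsubstituted pyridine. Chloride was thought to be a modest leaving group, which should raise the barrier. The forecaster expected the cyclopropyl ring to stabilise developing positive character at C7 a little, so the barrier should sit a little below that of an ordinary primary chloride. The forecaster reasoned that the step would create charge from neutral partners. The continuum should stabilise the two ions but should not fully compensate the cost of separating them, so the free ions would lie above the neutral reactants.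

We fix our convention first: energies are given in electronic energy at ωB97M-V/def2-TZVP//B3LYP-D3(BJ)/ma-def2-SVP (with p functions on hydrogen) in a conductor-like polarizable continuum model of acetonitrile, unless something else is named, and a barrier is counted from the separated molecules; the geometries were optimised in that medium too. How high is the saddle point, then? The calculation gives an 18.4 kcal/mol barrier in electronic energy above the separated molecules at ωB97M-V/def2-TZVP//B3LYP-D3(BJ)/ma-def2-SVP (with p functions on hydrogen) in a conductor-like polarizable continuum model of acetonitrile. The blind forecast of 26.0 kcal/mol for the barrier in electronic energy above the separated molecules at ωB97M-V/def2-TZVP//B3LYP-D3(BJ)/ma-def2-SVP (with p functions on hydrogen) in a conductor-like polarizable continuum model of acetonitrile was 7.6 kcal/mol too high.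

Let us walk through the kinds of energy, starting from that bare electronic number. With zero-point energy we have an 18.3 kcal/mol barrier in electronic energy with zero-point energy above the separated molecules at ωB97M-V/def2-TZVP//B3LYP-D3(BJ)/ma-def2-SVP (with p functions on hydrogen) in a conductor-like polarizable continuum model of acetonitrile. Enthalpy brings an 18.8 kcal/mol barrier in enthalpy above the separated molecules at ωB97M-V/def2-TZVP//B3LYP-D3(BJ)/ma-def2-SVP (with p functions on hydrogen) in a conductor-like polarizable continuum model of acetonitrile. The harmonic free energy comes out as a 28.9 kcal/mol barrier in free energy (harmonic, 1 atm) above the separated molecules at ωB97M-V/def2-TZVP//B3LYP-D3(BJ)/ma-def2-SVP (with p functions on hydrogen) in a conductor-like polarizable continuum model of acetonitrile.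

The low modes come next. Grimme's treatment gives each vibration an entropy between that of a harmonic oscillator and that of a free rotor, the softer the vibration the closer to the rotor, while zero-point energy and enthalpy stay harmonic. With that treatment the saddle point carries a 30.6 kcal/mol barrier in free energy (low modes after Grimme, 1 atm) above the separated molecules at ωB97M-V/def2-TZVP//B3LYP-D3(BJ)/ma-def2-SVP (with p functions on hydrogen) in a conductor-like polarizable continuum model of acetonitrile.

The standard state is the last thing on this list. The harmonic treatment now yields a 27.0 kcal/mol barrier in free energy (harmonic, 1 M) above the separated molecules at ωB97M-V/def2-TZVP//B3LYP-D3(BJ)/ma-def2-SVP (with p functions on hydrogen) in a conductor-like polarizable continuum model of acetonitrile. Grimme's treatment yields a 28.7 kcal/mol barrier in free energy (low modes after Grimme, 1 M) above the separated molecules at ωB97M-V/def2-TZVP//B3LYP-D3(BJ)/ma-def2-SVP (with p functions on hydrogen) in a conductor-like polarizable continuum model of acetonitrile.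

So far we have counted from the separated molecules. The two partners also form a complex at the reactant end of the path, and that minimum is a starting point of its own. How far apart do the two zeros lie? Counted from the complex of the two partners the barrier in electronic energy at B3LYP-D3(BJ)/ma-def2-SVP (with p functions on hydrogen) in a conductor-like polarizable continuum model of acetonitrile is 5.4 kcal/mol higher than counted from the separated molecules. One caution: in a basis of this size each partner borrows the other's basis functions once the two are close, which lowers the complex and the transition state by a few kcal/mol against the separated molecules (basis-set superposition).

Let us return to the energies we began with. From that minimum the climb is a 23.0 kcal/mol barrier in electronic energy above the complex of the two partners at ωB97M-V/def2-TZVP//B3LYP-D3(BJ)/ma-def2-SVP (with p functions on hydrogen) in a conductor-like polarizable continuum model of acetonitrile. The same saddle point carries a 21.9 kcal/mol barrier in free energy (low modes after Grimme, 1 M) above the complex of the two partners at ωB97M-V/def2-TZVP//B3LYP-D3(BJ)/ma-def2-SVP (with p functions on hydrogen) in a conductor-like polarizable continuum model of acetonitrile.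

Where does the step lead? The calculation reports a reaction energy in electronic energy between the separate, relaxed molecules of the two sides at ωB97M-V/def2-TZVP//B3LYP-D3(BJ)/ma-def2-SVP (with p functions on hydrogen) in a conductor-like polarizable continuum model of acetonitrile that comes to -12.5 kcal/mol. The blind forecast of 4.0 kcal/mol for the reaction energy in electronic energy between the separate, relaxed molecules of the two sides at ωB97M-V/def2-TZVP//B3LYP-D3(BJ)/ma-def2-SVP (with p functions on hydrogen) in a conductor-like polarizable continuum model of acetonitrile was 16.5 kcal/mol too high. The path ends on a reaction energy in electronic energy between the minima at the two ends of the path at ωB97M-V/def2-TZVP//B3LYP-D3(BJ)/ma-def2-SVP (with p functions on hydrogen) in a conductor-like polarizable continuum model of acetonitrile that comes to -14.4 kcal/mol. We also note a reaction energy in electronic energy between the minima at the two ends of the path at B3LYP-D3(BJ)/ma-def2-SVP (with p functions on hydrogen) in a conductor-like polarizable continuum model of acetonitrile that comes to -21.7 kcal/mol.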